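`O=[C:5]=[CH:8]/[CH:4]=[C:9](/Cc1ccccc1)[CH:1]=[CH2:6]`

On the left the chain ends in a ketene on one side and an unsubstituted vinyl group on the other, with a benzyl group on C9: `O=[C:5]=[CH:8]/[CH:4]=[C:9](/Cc1ccccc1)[CH:1]=[CH2:6]>>O=[C:5]1[CH2:6][CH:1]=[C:9](Cc2ccccc2)[CH:4]=[CH:8]1`. As drawn, from left to right, this step is a six-electron ring closure of a dienylketene to a cyclohexa-2,4-dienone. The two carbons that must meet are C5 and C6. C5 is the central carbon of the ketene; it carries the oxygen, bears no hydrogen and is joined to C8. C6 is the terminal methylene carbon of the vinyl group, with C1 as its one carbon neighbour. Between them runs the chain C8, C4, C9, C1, where C8, C4 and C1 each bear one hydrogen. The new bond C5-C6 forms. C5-C8 drops to a single bond and C8-C4 rises to a double bond. C4-C9 drops to a single bond, C9-C1 rises to a double bond, and C1-C6 drops to a single bond. The product is a six-membered ring ketone, with C5 as the carbonyl carbon and C6 as a ring methylene between C5 and C1. All barriers rest on electronic energies from B3LYP-D3(BJ)/def2-SVP; as its zero a barrier has the minimum at the reactant end of the path; every structure stays as optimised in the gas phase; a solvent model changes the energy alone. For this step the calculation gives a barrier of 7.1 kcal/mol in the gas phase and of 6.9 kcal/mol in a conductor-like polarizable continuum model of toluene; the shift with the change of medium is -0.2 kcal/mol. With 67 steps of this class counted, the barrier shifts by a median of -0.2 kcal/mol, in eight of ten steps by -0.3 kcal/mol to -0.1 kcal/mol; this step is one of the counted; it lies within that span. For a further step that belongs to this class, the barrier in the conductor-like model of toluene is estimated as the one in the gas phase less 0.2 kcal/mol, the margin being 0.1 kcal/mol (so far does the span reach from its median); what the margin covers is the shift's spread among the counted steps, not a model's error. Put to this step, the rule gives 7.1 kcal/mol less 0.2 kcal/mol, or 6.9 kcal/mol: to the tenth the barrier computed in the conductor-like model of toluene; with nothing taken off the gap would be 0.2 kcal/mol.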